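`Cl/[CH:2]=[CH:1]\[CH:9]=[CH:6]/[CH:7]=[CH2:8]`

Which groups sit on the reacting atoms? C2 carries a chlorine and one hydrogen, and C8 is a methylene end with two hydrogens. C1, C9, C6 and C7, the carbons between them, each carry one hydrogen, so the chlorine is the one substituent on the chain.

What goes in and what comes out? The reaction is `Cl/[CH:2]=[CH:1]\[CH:9]=[CH:6]/[CH:7]=[CH2:8]>>Cl[C@@H:2]1[CH2:8][CH:7]=[CH:6][CH:9]=[CH:1]1`.

How is the open chain built? It has three double bonds in a row, between C2 and C1, between C9 and C6, and between C7 and C8, with single bonds linking them. The middle double bond is drawn cis, with C1 and C7 on the same side of it. The chlorine stands cis to C9 across the double bond between C1 and C2.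

Which bonds have to change? The drawn product holds all six carbons in one six-membered ring. C8-C2 forms, and it is the one new bond; no bond breaks. C1-C2 drops to a single bond, C6-C9 drops to a single bond and C8-C7 drops to a single bond. C9-C1 rises to a double bond and C7-C6 rises to a double bond. The carbon skeleton thus goes from three double bonds to two, and the two ends of the chain end up joined.

What becomes of those two ends? C2 starts as an alkene carbon and ends as a saturated carbon bound to chlorine, hydrogen, C1 and C8, a stereocentre drawn as one of its two mirror forms. C8 ends as a ring methylene between C2 and C7. The carbon-chlorine bond stands on both sides of the arrow.

How high is the path between the open chain and the ring?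

Energies are electronic, at B3LYP-D3(BJ)/def2-SVP; the barrier is counted from the minimum at the reactant end of the path; each number in a solvent rests on single points at the gas-phase geometries and is set against the gas phase; 0.5 kcal/mol or less counts as about the same. The calculation gives this ring closure a barrier of 26.2 kcal/mol in the gas phase.

In acetonitrile the conductor-like model raises the barrier by 0.1 kcal/mol and SMD lowers it by 0.2 kcal/mol: both count as about the same as in the gas phase. In toluene the conductor-like model raises the barrier by 0.1 kcal/mol and SMD lowers it by 0.2 kcal/mol: both count as about the same as in the gas phase. In the conductor-like model the barrier comes out about the same in acetonitrile and in toluene: 0.0 kcal/mol apart.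

By charge is meant the IAO charge. The labelled atoms are the six chain carbons C1, C2, C6, C7, C8 and C9 as drawn, and at them C8-C2 forms, C7-C6 and C9-C1 each rise to a double bond, and C8-C7, C6-C9 and C1-C2 each drop to a single bond. The labelled atoms bear about as much charge, whatever its sign, at the transition state as at the reactant end of the path. Take 100 steps computed alike whose labelled atoms bear about as much charge, signs aside, at the transition state: acetonitrile in the conductor-like model lowers the barrier in 51 of them, leaves it about the same in 33 and raises it in 16; this step is among the 33 with about the same barrier; in SMD acetonitrile leaves this step's barrier about the same.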